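Two new bonds have to be made in `C[CH:2]=[N+:4]=[N-:5].CCO[C:9]#[CH:8]>>CCO[C:9]1=[CH:8][N:5]=[N:4][C@@H:2]1C`: C2-C9 and N5-C8. C2 is the carbon of the diazo group and carries a methyl group and a hydrogen; C9 is the alkyne carbon that carries the ethoxy group. N5 is the terminal nitrogen of the diazo group, and C8 is the alkyne carbon that carries a hydrogen. Each new bond links one end of the chain C2, N4, N5 to one end of the alkyne. The drawing marks no bond as lost altogether, yet bonds between these atoms change as well: C2-N4 drops to a single bond, and C9-C8, a triple bond in the alkyne, stands as a double bond in the product. N4-N5 is drawn double on both sides of the arrow. The formal charges on N4 and N5 are gone in the product, whose ring has five atoms: C2, C9, C8, N5 and N4. The ethoxy group stays on C9, and the methyl group stays on C2, which is a stereocentre in the drawn product.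

As drawn, from left to right, this step is a 1,3-dipolar cycloaddition of a diazo compound to an alkyne.

The structures alone leave the energies and the positions along the path open. In what follows, unless something else is named, barriers are counted from the complex of the two partners and given in electronic energy, in the gas phase, at B3LYP-D3(BJ)/def2-SVP; charges are IAO charges and bond orders are Wiberg bond orders in the IAO basis. Along the path the bonds change in one stage.

Where on the path does the transition state lie? The transition state lies at 27% of the stretch of the path in which the bonds change. As for progress at that point, the two forming bonds have made 24% of their change in bond order at the transition state, on average: by that measure (under 40% early, over 60% late) it is early; where it lies on the way, in per cent of the stretch, is another measure. How high is the barrier that has to be crossed? The climb comes out as a barrier that comes to 13.9 kcal/mol above the complex of the two partners, in electronic energy at B3LYP-D3(BJ)/def2-SVP in the gas phase. Beside it stands a barrier that comes to 15.4 kcal/mol above the complex of the two partners, in electronic energy at ωB97M-V/def2-TZVP//B3LYP-D3(BJ)/def2-SVP in the gas phase.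

How long are C2-C9 and N5-C8 at a point on the ascent, and how high does the energy stand there? At 26% of the stretch of the path in which the bonds change, the electronic energy at B3LYP-D3(BJ)/def2-SVP in the gas phase is 13.8 kcal/mol above the complex of the two partners, with C2-C9 at 2.22 Å (bond order 0.27), N5-C8 at 2.48 Å (0.20). Where do C2-C9 and N5-C8 stand at a point on the descent? At 74% of that stretch the energy is -24.7 kcal/mol, with C2-C9 at 1.60 Å (bond order 0.91), N5-C8 at 1.96 Å (0.77). The point at 74% of that stretch is not the path's end: its energy stands 35.8 kcal/mol above the minimum at the product end of the path. The step comes with a -60.5 kcal/mol reaction energy between the minima at the two ends of the path, in electronic energy at B3LYP-D3(BJ)/def2-SVP in the gas phase.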